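At the reactant end of the path there are two partners, and their bonds are the ones drawn on the left of this scheme: `CCC[C:5]#[N+:1][S-:3].C1CC1[CH:9]=[CH2:8]>>CCC[C:5]1=[N:1][S:3][CH2:8][C@H:9]1C1CC1`. The first partner carries a propyl chain on C5. C5 has a triple bond to N1, N1 has a formal plus charge and a single bond to S3, and S3 has a formal minus charge. The second partner is an alkene with a double bond between C9 and C8. C9 bears a cyclopropyl ring and one hydrogen, and C8 is a methylene end with two hydrogens.

The step drawn here, read from left to right, is a 1,3-dipolar cycloaddition of a nitrile sulfide to an alkene.

Comparing the two sides of the scheme, two new bonds form: C5-C9 and S3-C8. The atoms C5, N1 and S3 are joined at both ends to the pair C9 and C8, so a ring closes. The ring in the drawn product is five-membered and holds one nitrogen, one sulfur and three carbons. C9-C8 drops to a single bond. C5-N1 is a triple bond on the left and a double bond on the right, and the formal charges on N1 and S3 are gone. The propyl chain stays on C5 and the cyclopropyl ring stays on C9. The three-membered ring is intact on both sides of the scheme.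

A chemist planning this reaction wants a position and a height, and both need a footing. The level is B3LYP-D3(BJ)/def2-SVP in the gas phase and the energies are given in electronic energy, unless something else is named; a barrier is counted from the complex of the two partners. Bond orders are Wiberg bond orders in the IAO basis.

Where does the transition state lie? The transition state comes at 40% of the stretch of the path in which the bonds change. Judged by how far the bond changes have come, the transition state is early. The path runs in one stage. For C5-C9 and S3-C8, at 40% of the stretch of the path in which the bonds change the electronic energy at B3LYP-D3(BJ)/def2-SVP in the gas phase is 14.8 kcal/mol above the complex of the two partners, with C5-C9 at 2.26 Å (bond order 0.28), S3-C8 at 2.71 Å (0.28). At the transition state, C5-C9 and S3-C8 are about equally far along.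

How high is the climb to this transition state? The calculation gives a barrier in electronic energy above the complex of the two partners at B3LYP-D3(BJ)/def2-SVP in the gas phase that comes to 14.8 kcal/mol. Beside it stands a barrier in electronic energy above the complex of the two partners at ωB97M-V/def2-TZVP//B3LYP-D3(BJ)/def2-SVP in the gas phase that comes to 17.8 kcal/mol.

And where do C5-C9 and S3-C8 stand at the close of the stretch in which the bonds change? At 100% of the stretch of the path in which the bonds change the electronic energy at B3LYP-D3(BJ)/def2-SVP in the gas phase is 23.3 kcal/mol below the complex of the two partners, with C5-C9 at 1.59 Å (bond order 0.94), S3-C8 at 2.09 Å (0.90). At 100% of that stretch the path is not yet at its end: the energy there lies 10.9 kcal/mol above the minimum at the product end of the path. The whole step comes out with a -34.2 kcal/mol reaction energy in electronic energy between the minima at the two ends of the path at B3LYP-D3(BJ)/def2-SVP in the gas phase. B3LYP-D3(BJ)/def2-SVP puts this step's reaction energy too high: on the same geometries ωB97M-V/def2-TZVP gives -42.9 kcal/mol.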